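`C/[CH:3]=[C:9](/N)[N:5]=[C:1](N)N`

Two amino groups sit on C1, one amino group sits on C9, and a methyl group sits on C3, all on one open chain: `C/[CH:3]=[C:9](/N)[N:5]=[C:1](N)N>>C[CH:3]1[N:5]2[C:1](N)(N)[C:9]21N`. A class here gathers steps in which the same bonds change; in this step a carbon-carbon bond forms, a carbon-nitrogen bond forms, a carbon-carbon double bond becomes a single bond and a carbon-nitrogen double bond becomes a single bond; its fellow members are steps that start from one molecule, from a public data set, recomputed here. Membership goes by the changing bonds and by which of them share an atom, not by what else the molecule bears; the largest member has 9 non-hydrogen atoms.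

What does the chain look like? C3 carries one hydrogen beside its methyl group and is double-bonded to C9. C9 is joined by a single bond to N5, which bears no hydrogen and is double-bonded to C1. The four atoms C3, C9, N5 and C1 lie in a row, and the reactant is a single neutral molecule.

Which bonds change? C1-C9 forms, joining one end of the row to C9 on the inner side. C3-N5 forms, joining the other end to N5. C9-C3 drops to a single bond, and C1-N5 drops to a single bond. At the saddle point the reacting atoms form a ring of four atoms.

What is new in the product? It has two three-membered rings, one of C3, N5 and C9, the other of C1, N5 and C9, and they share N5 and C9. N5 now has three carbon neighbours. C9 bears its amino group and three ring bonds, C1 its two amino groups and two ring bonds, and C3 its methyl group, its hydrogen and two ring bonds.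

On geometries from B3LYP-D3(BJ)/def2-SVP throughout: electronic energies in the gas phase, with barriers from the minimum at the reactant end of the path. From B3LYP/def2-SVP to B3LYP-D3(BJ)/def2-SVP this step's barrier goes from 88.9 kcal/mol to 88.0 kcal/mol: by -0.9 kcal/mol. Of its class 91 steps are computed alike: for them that move has a median of -0.4 kcal/mol, and eight of ten lie between -1.6 kcal/mol and +0.5 kcal/mol: this step lies inside that span. A small median move, -0.4 kcal/mol: the allowance is what to mind; the barrier at B3LYP-D3(BJ)/def2-SVP of a next step computed alike is estimated by its barrier at B3LYP/def2-SVP with the class's median added, give or take 1.2 kcal/mol: in the class itself that held for eight of ten or more of the steps. Left as it stands, this step's 88.9 kcal/mol at B3LYP/def2-SVP lies 0.9 kcal/mol from its barrier at B3LYP-D3(BJ)/def2-SVP; once the median is added the distance is 0.5 kcal/mol (the sum: 88.5 kcal/mol): within the allowance. The 91 steps counted include this step.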